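Start with the groups at the reacting atoms, as drawn here: `CCO[C@@]1(C)C[C@:3]2(C)[N:4]=[N:1][C@H:6]1[N:8]=[N:2]2>>CCO[C@@]1(C)C[C:3](C)=[N:4][N:1]=[CH:6]1.[N:8]#[N:2]`. As drawn, from left to right, this step is a retro-Diels-Alder loss of dinitrogen from the bicyclic adduct of an azine and an alkene. What sits on C3? A methyl group, and the ring methylene as its carbon neighbour. And on C6? One hydrogen, and next to it the ring carbon that bears an ethoxy group and a methyl group. Now the molecules. On the left you have one bicycle: C3 and C6 are its bridgeheads, and three bridges of two atoms each span them, namely N4 and N1, then N2 and N8, then the methylene and the ethoxy-bearing carbon. Which bonds are gone on the right? C3-N2 breaks, and N8-C6 breaks. Which bonds are new? No pair of atoms that was apart on the left is joined on the right. What you see are new orders among bonds already there. C3-N4 rises to a double bond, C6-N1 rises to a double bond, and N1-N4 drops to a single bond. N2-N8 rises to a triple bond. What stands on the right? Two molecules: dinitrogen, made of N2 and N8, and a monocycle of six ring atoms, holding C3, N4, N1, C6, the ethoxy-bearing carbon and the methylene. Electronic energies in the gas phase are used throughout; one set of geometries, optimised at B3LYP-D3(BJ)/def2-SVP, serves both levels; a reaction energy is the difference between the separate, relaxed molecules of the two sides. This step's reaction energy reads -37.1 kcal/mol at M06-2X/def2-TZVP and -35.4 kcal/mol at ωB97M-V/def2-TZVP; the shift is +1.7 kcal/mol. In this class, with 538 steps counted, the median shift is +2.1 kcal/mol, with eight of ten between +1.8 kcal/mol and +2.5 kcal/mol; this step, one of those counted, lies under that span. On a further step of the class, the reaction energy at ωB97M-V/def2-TZVP is estimated as the one at M06-2X/def2-TZVP plus 2.1 kcal/mol; the margin is 0.4 kcal/mol (how far the span above reaches from its median); the margin is on the shift between the two levels alone, not on how accurate either level is. For this step the rule yields -37.1 kcal/mol plus 2.1 kcal/mol, that is -35.0 kcal/mol; the calculation at ωB97M-V/def2-TZVP has -35.4 kcal/mol, 0.4 kcal/mol away, inside the margin; since the margin is the span's longer side, a step beyond the end nearer the median can still lie inside it.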